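Let us stand at the board and look first at the left-hand side of `FC(F)(F)c1cn[c:4]([N:5]=[N+:2]=[N-:3])[n:9]c1>>FC(F)(F)c1cn[c:4]2[n:5][n:2][n:3][n:9]2c1`. The azide group, the chain N5, N2, N3, sits on C4 of a six-membered ring. Right beside C4 in that ring stands N9, and a second ring nitrogen flanks C4 on the other side. The trifluoromethyl group sits on the ring carbon across from C4, away from the chain.

Now the right-hand side. N9-N3 forms, and it is the one new bond as drawn. C4-N5 gains double-bond character. The product as drawn has a five-membered ring fused to the six-membered ring.

As drawn, from left to right, this step is an azide-tetrazole ring closure.

We locate the saddle point and the minima on both sides at B3LYP-D3(BJ)/def2-SVP in the gas phase, and every other level we take up is a single point on those geometries. That leaves us with some open questions. How high is the saddle point above the open chain? What does the closure cost or pay from one side to the other? And how far do these two numbers differ from level to level?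

We need a convention before any number: unless something else is named, an energy here is an electronic energy at B3LYP-D3(BJ)/def2-SVP in the gas phase, and a barrier is counted from the reactant at its lowest located minimum. The geometry's own level comes first, and the calculation finds a barrier in electronic energy above the reactant at its lowest located minimum at B3LYP-D3(BJ)/def2-SVP in the gas phase that comes to 25.4 kcal/mol. For the two sides of the step we have a 7.7 kcal/mol reaction energy in electronic energy between the separate, relaxed molecules of the two sides at B3LYP-D3(BJ)/def2-SVP in the gas phase.

On to the single points, taking B3LYP/def2-SVP to begin with. What does it give for the climb? We read a barrier in electronic energy above the reactant at its lowest located minimum at B3LYP/def2-SVP//B3LYP-D3(BJ)/def2-SVP in the gas phase that comes to 25.9 kcal/mol. Its counterpart for the two sides is an 8.5 kcal/mol reaction energy in electronic energy between the separate, relaxed molecules of the two sides at B3LYP/def2-SVP//B3LYP-D3(BJ)/def2-SVP in the gas phase. Going from B3LYP-D3(BJ)/def2-SVP to B3LYP/def2-SVP//B3LYP-D3(BJ)/def2-SVP, in electronic energy in the gas phase, moves the barrier, counted from the reactant at its lowest located minimum, by 0.6 kcal/mol, which counts as about the same.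

Next we change the functional and keep the basis set. With this step, the computed climb is a barrier in electronic energy above the reactant at its lowest located minimum at PBE0-D3(BJ)/def2-SVP//B3LYP-D3(BJ)/def2-SVP in the gas phase that comes to 25.5 kcal/mol. Between the two sides stands a 3.6 kcal/mol reaction energy in electronic energy between the separate, relaxed molecules of the two sides at PBE0-D3(BJ)/def2-SVP//B3LYP-D3(BJ)/def2-SVP in the gas phase. Going from B3LYP-D3(BJ)/def2-SVP to PBE0-D3(BJ)/def2-SVP//B3LYP-D3(BJ)/def2-SVP, in electronic energy in the gas phase, moves the barrier, counted from the reactant at its lowest located minimum, by 0.1 kcal/mol, which counts as about the same.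

Then we change the functional and the basis set at once. Here we write on the board a barrier in electronic energy above the reactant at its lowest located minimum at ωB97X-D/def2-TZVP//B3LYP-D3(BJ)/def2-SVP in the gas phase that comes to 26.3 kcal/mol. Beside it goes a 3.7 kcal/mol reaction energy in electronic energy between the separate, relaxed molecules of the two sides at ωB97X-D/def2-TZVP//B3LYP-D3(BJ)/def2-SVP in the gas phase. Going from B3LYP-D3(BJ)/def2-SVP to ωB97X-D/def2-TZVP//B3LYP-D3(BJ)/def2-SVP, in electronic energy in the gas phase, moves the barrier, counted from the reactant at its lowest located minimum, by 0.9 kcal/mol, which counts as about the same.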